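`COC(=O)[C@:1]12[C@@H](C)[C@H](C=O)[C@H:5]([CH:6]=[CH:3]1)[O:7][C:4]2=O`

Two bonds have to break, C1-C4 and C5-O7, and none has to be made between atoms that were apart: `COC(=O)[C@:1]12[C@@H](C)[C@H](C=O)[C@H:5]([CH:6]=[CH:3]1)[O:7][C:4]2=O>>COC(=O)[C:1]1=[CH:3][CH:6]=[CH:5][C@@H](C=O)[C@@H]1C.O=[C:4]=[O:7]`.

The step drawn here, read from left to right, is a retro-Diels-Alder loss of carbon dioxide from the bicyclic adduct of a 2-pyrone and an alkene.

What is the molecule on the left? It is a bicycle with C1 and C5 as its bridgeheads, joined by three bridges of two atoms each. One bridge is the lactone link of C4 and O7, one is the alkene link of C3 and C6, and the third is a saturated link of two carbons. Each of the three rings in the drawing has six atoms.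

What sits at the reacting atoms? C1 carries the methyl ester group, C4 carries a carbonyl oxygen, and C5 carries a hydrogen. In the saturated link, the carbon bound to C1 bears a methyl group and the carbon bound to C5 bears a formyl group.

What stands on the right? There are two neutral molecules. One is carbon dioxide, built from C4, O7 and the carbonyl oxygen of C4. The other is a cyclohexadiene, whose six-membered ring consists of C1, C3, C6, C5 and the two carbons of the saturated link.

Which bonds change their drawn order? C1-C3 rises to a double bond, and C6-C5 rises to a double bond. C3-C6 drops to a single bond. O7-C4 rises to a double bond.

For both reaction energies the reactant side's energy is taken off the product side's: a difference between the separate, relaxed molecules of the two sides; the geometries, the harmonic frequencies and the energies all come from one level, B3LYP-D3(BJ)/def2-SVP in the gas phase; throughout this class one molecule becomes two.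

In electronic energy the reaction energy is -10.3 kcal/mol, with zero-point energy -13.3 kcal/mol: this step's correction comes to -3.0 kcal/mol.

Zero-point energy is what vibrations hold even at absolute zero; one molecule ends as two, so some vibrations have turned into free motion, and the product side holds less zero-point energy.

Across all classes, over 8,144 computed steps in which one molecule becomes two (none larger than 24 non-hydrogen atoms), the corrections have their median at -3.8 kcal/mol; -5.0 kcal/mol to -2.4 kcal/mol holds four in five; without a class to go by, the estimate is the electronic reaction energy less 3.8 kcal/mol, give or take 1.4 kcal/mol.

The 384 steps counted for this class have their median correction at -3.6 kcal/mol, and four in five of the corrections lie between -3.8 kcal/mol and -3.1 kcal/mol; the step told here stands over that range.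

For a further step of the class: take 3.6 kcal/mol off its electronic reaction energy to obtain the one with zero-point energy; margin 0.5 kcal/mol, as far as that range reaches from the median; a margin here is on the correction alone, not on the reaction energy's own accuracy.

For this step the count of molecules alone leads to -14.1 kcal/mol, the calculation to -13.3 kcal/mol: a gap of 0.8 kcal/mol, inside the count's margin of 1.4 kcal/mol.

By the class's median, -10.3 kcal/mol less 3.6 kcal/mol, the estimate for this step is -13.9 kcal/mol: a gap of 0.6 kcal/mol to the computed -13.3 kcal/mol, outside the class's margin of 0.5 kcal/mol; the nearer estimate is the class's.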